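What does the transition state of a cycloaddition show when the one group on the aldehyde carbon is exchanged, and what goes with the barrier in that pair?

The sceptic starts from the drawings. The diene is `Cl[C:9]1=[CH:8]C[CH:2]=[CH:7]1`, a five-membered ring with a chlorine on C9. Its partner is an aldehyde, in one case `O=CC(F)(F)F`, in the other `CC=O`. The labelled reaction of the trifluoromethyl member is `Cl[C:9]1=[CH:8]C[CH:2]=[CH:7]1.FC(F)(F)[CH:6]=[O:5]>>FC(F)(F)[C@H:6]1[C@@H:2]2C[C@@H:8]([C:9](Cl)=[CH:7]2)[O:5]1`. Two bonds form: C2-C6 closes between carbon atoms, and C8-O5 closes between carbon and oxygen. C7-C9 rises to a double bond, while C2-C7, C8-C9 and C6-O5 drop to single bonds. The reacting atoms form a ring of six atoms at the transition state, endo in both cases. The group that varies sits on C6 itself, an atom that receives a new bond, and one atom away from O5, which receives the other.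

What has to be known first? How high is each barrier? A convention is needed for that: unless something else is named, an energy here is an electronic energy at ωB97M-V/def2-TZVP on geometries from B3LYP-D3(BJ)/def2-SVP in the gas phase, and a barrier is counted from the separated molecules. By the computed energies, going from the methyl member to the trifluoromethyl member lowers the barrier in electronic energy above the separated molecules at ωB97M-V/def2-TZVP//B3LYP-D3(BJ)/def2-SVP in the gas phase by 10.3 kcal/mol, from 22.7 kcal/mol to 12.4 kcal/mol.

Where does each step end? On that count, the reaction energy in electronic energy between the separate, relaxed molecules of the two sides at ωB97M-V/def2-TZVP//B3LYP-D3(BJ)/def2-SVP in the gas phase for the methyl member, -11.2 kcal/mol, is higher than that for the trifluoromethyl member, -19.7 kcal/mol.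

Now the saddle points, one bond at a time. Words on bond progress and charge need a definition: by bond order is meant the Wiberg bond order in the IAO basis, by charge the IAO charge, at B3LYP-D3(BJ)/def2-SVP. The group stands on C6. The bond to ask about at once is C2-C6, and with it the atoms whose surroundings are unchanged in the drawing. The optimised structures show that the two members are about the same in the C2-C6 distance, the charge on C2, the charge on C8 and the charge on O5, all at the transition state.

What of the bond at the other end of the carbonyl group? O5 is the neighbour of the substituted carbon. For its new bond the calculation finds that C8-O5 at the transition state of the methyl member, 2.02 Å, is shorter than that bond at the transition state of the trifluoromethyl member, 2.14 Å.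

Which of the two new bonds has come further? For one member there is a statement: at the transition state of the trifluoromethyl member, C2-C6 is further along than C8-O5. As for the place along the path, the transition state is central in both members.

What charge sits on the carbon that carries the exchanged group? In the population analysis, the charge on C6 at the transition state of the trifluoromethyl member, 0.10 e, is more negative than that at the transition state of the methyl member, 0.16 e.

Does the ordering of the barriers hang on the choice of energy method? At the geometry's own method, the barrier in electronic energy above the separated molecules at B3LYP-D3(BJ)/def2-SVP in the gas phase for the trifluoromethyl member, 8.1 kcal/mol, is lower than that for the methyl member, 19.1 kcal/mol.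

One question is left from the opening. Which distance at the transition state goes with the barrier in this pair?

In this pair the lower barrier in electronic energy above the separated molecules at ωB97M-V/def2-TZVP//B3LYP-D3(BJ)/def2-SVP in the gas phase goes with the longer C8-O5 distance at the transition state.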